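On the board we have `COC[C:7]#[N+:2][CH2-:8].FC(F)(F)[N:4]=[CH2:3]>>COC[C:7]1=[N:2][CH2:8][N:4](C(F)(F)F)[CH2:3]1`, and the bonds we have to make are C7-C3 and C8-N4. As drawn, from left to right, this step is a 1,3-dipolar cycloaddition of a nitrile ylide to an imine. Partner A is `[CH2-:8][N+:2]#[C:7]COC`, which bears N2, C7 and C8, and partner B is `[CH2:3]=[N:4]C(F)(F)F`, which bears C3 and N4. As drawn, C3-N4 drops to a single bond and N2-C7 drops from a triple to a double bond. No bond breaks in the drawing. The trifluoromethyl group sits on N4 and the methoxymethyl group sits on C7, while C3 and C8 are bare methylene ends. The drawn product holds a five-membered ring.

So we have some open questions. How long are the new bonds at the saddle point? Which partner gives electrons to which? What does it cost to bend each partner into shape, and how high is the climb?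

Let us start with the geometry. At the saddle point the optimised structure has 2.24 Å for C7-C3 and 2.74 Å for C8-N4 at the transition state. For comparison, the calculation has C7-C3 at 1.52 Å at the product end of the path and C8-N4 at 1.48 Å.

Now we need a convention for bonding. Charges are IAO charges and bond orders are Wiberg bond orders in the IAO basis, at B3LYP-D3(BJ)/def2-SVP. How far have the new bonds come? The saddle point carries a C7-C3 bond order of 0.30 at the transition state and a C8-N4 bond order of 0.12. And what about C3-N4 and C8-N2? The same structure has a C3-N4 bond order of 1.63 and a C8-N2 bond order of 1.60. Where does this place the saddle point on the path? The two forming bonds have made 16% of their change in bond order on average, and the saddle point is early.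

We turn to energies. Unless something else is named, an energy here is a free energy (low modes after Grimme, 1 M) at ωB97M-V/def2-TZVP on geometries from B3LYP-D3(BJ)/def2-SVP in the gas phase and a barrier is counted from the complex of the two partners. Which partner gives electrons? Among the frontier orbitals, the gap from the HOMO of partner B to the LUMO of partner A at B3LYP-D3(BJ)/def2-SVP, 8.1 eV, is larger than the gap from the HOMO of partner A to the LUMO of partner B at B3LYP-D3(BJ)/def2-SVP, 3.8 eV. In the calculation, partner A has given up 0.26 e of charge at the transition state, and partner B has taken up 0.26 e of charge at the transition state.

What does the bending cost? The electronic distortion energy of partner A at B3LYP-D3(BJ)/def2-SVP in the gas phase, 5.0 kcal/mol, and that of partner B, 5.7 kcal/mol, are about the same. Set against that, the partners meet with an electronic interaction energy of -17.2 kcal/mol between the two distorted partners at the transition state at B3LYP-D3(BJ)/def2-SVP in the gas phase.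

How high is the climb? The calculation finds a 3.5 kcal/mol barrier in free energy (low modes after Grimme, 1 M) above the complex of the two partners at ωB97M-V/def2-TZVP//B3LYP-D3(BJ)/def2-SVP in the gas phase. Last comes a reaction energy that comes to -60.0 kcal/mol in free energy (low modes after Grimme, 1 M) between the minima at the two ends of the path at ωB97M-V/def2-TZVP//B3LYP-D3(BJ)/def2-SVP in the gas phase.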